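Let's begin with the groups around the reacting atoms in `[N-:7]=[N+:1]=[O:2].CO[C:3]1=[CH:8]CCCC1>>CO[C@:3]12CCCC[C@H:8]1[N:7]=[N:1][O:2]2`. C3 carries a methoxy group and a ring carbon. C8 carries one hydrogen and a ring carbon, and these two atoms share the double bond of a six-membered ring. On the other side you see a chain of three atoms, with O2 and N7 at its ends and N1 in the middle. Partner A is `[N-:7]=[N+:1]=[O:2]`, which bears N1, O2 and N7, and partner B is `CO[C:3]1=[CH:8]CCCC1`, which bears C3 and C8. The step drawn here, read from left to right, is a 1,3-dipolar cycloaddition of nitrous oxide to an alkene.

Which bonds have to change? Compare the two sides of the drawing and you can answer that yourself. O2-C3 and N7-C8 are the two new bonds, and they close a five-membered ring onto the six-membered one. C3-C8 drops to a single bond, and O2-N1 drops to a single bond. Three questions stay open for you: do the two new bonds form in step, which partner gives electrons, and how high is the climb?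

Go to the saddle point. The optimised structure has lengths of 2.24 Å for O2-C3 and 1.98 Å for N7-C8 at the transition state. In the finished ring you find O2-C3 at 1.43 Å at the product end of the path and N7-C8 at 1.48 Å. To compare the bonds, you need a convention: the charges are IAO charges and the bond orders are of Wiberg's kind, in the IAO basis, at B3LYP-D3(BJ)/def2-SVP. Now, which new bond has come further? O2-C3 stands at 25% of its change in bond order at the transition state, and N7-C8 stands at 48% of its change in bond order. As for the sequence, along the path N7-C8 changes before O2-C3. And what kind of path is this? The path runs in one stage, and the transition state is early.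

Which partner gives electrons? Look at the frontier orbitals: the gap from the HOMO of partner A to the LUMO of partner B at B3LYP-D3(BJ)/def2-SVP, 10.2 eV, is larger than the gap from the HOMO of partner B to the LUMO of partner A at B3LYP-D3(BJ)/def2-SVP, 5.2 eV. The flow of charge in the calculation runs the same way: partner B has given up 0.28 e of charge at the transition state.

Now the energies: energies are given in electronic energy with zero-point energy at PBE0-D3(BJ)/def2-TZVP//B3LYP-D3(BJ)/def2-SVP in the gas phase, unless something else is named, and a barrier is counted from the separated molecules. What does it cost to bend each partner into shape? The electronic distortion energy of partner B at B3LYP-D3(BJ)/def2-SVP in the gas phase, 13.8 kcal/mol, is smaller than that of partner A, 36.9 kcal/mol. Against that cost stands an electronic interaction energy of -27.7 kcal/mol between the two distorted partners at the transition state at B3LYP-D3(BJ)/def2-SVP in the gas phase.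

So how high is the climb, and where does it end? The calculation gives a barrier of 27.6 kcal/mol in electronic energy with zero-point energy above the separated molecules at PBE0-D3(BJ)/def2-TZVP//B3LYP-D3(BJ)/def2-SVP in the gas phase. The step closes with a -8.6 kcal/mol reaction energy in electronic energy with zero-point energy between the separate, relaxed molecules of the two sides at PBE0-D3(BJ)/def2-TZVP//B3LYP-D3(BJ)/def2-SVP in the gas phase.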